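Which bonds change in this step? Here are the aldehyde and the ruthenium complex: `CN1CCN(c2oc3ccc(Cl)cc3c(=O)c2[CH:2]=[O:4])CC1.[RuH:5]<-1<-2<-3<-4<-56(<-[c]7(C)[cH]1[c]2([cH]5[c]4(C)[cH]37)C)<-[NH:1](CC[O]6)C>>CN1CCN(c2oc3ccc(Cl)cc3c(=O)c2[CH2:2][OH:4])CC1.[Ru:5]1<-2<-3<-4<-5<-6(<-[cH]7[c]2(C)[cH]3[c]6([cH]5[c]74C)C)[O]CC[N:1]1C`. By the drawing, C2-H5 and O4-H1 form, and Ru5-H5 and N1-H1 break. The step is the reduction of a carbonyl group by a ruthenium hydride and the amine bound beside it. Ru5 carries the hydride H5, and N1, bound to Ru5, carries the proton H1, while the formyl group on C2 sits on a chlorinated chromone ring with a methylpiperazine group beside it. A neural network potential named OrbMol v2 produced both energies and geometries. At the start Ru5 carries mesitylene and an amino alkoxide. The two drawn molecules form a single complex at the start and at the end. The aromatic ring on C2 points away from the ring ligand of Ru5, and the opposite arrangement was not computed.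

The forecaster had the drawing, the kind of step, the method and a note on the starting form, and no number. The forecaster judged that H5 and H1 would cross in one concerted outer-sphere transfer, with N1-H1 first holding O4 and polarising the carbonyl. It reasoned that the proton would lag behind the hydride, leaving the saddle point mainly a hydride shift. It expected the electron-rich mesitylene to make the hydride a good donor, and the alkoxide oxygen to support the electron-poor metal left behind. It judged the aldehyde the key feature: the ring amine pushed electrons through the double bond into the formyl group and the ring carbonyl, making C2 a poorer electrophile than in an ordinary aromatic aldehyde. It took the remote chloro group to help only slightly and the steric strain to be modest. It therefore expected a moderate barrier and a mildly uphill step, the lost push-pull stabilisation only partly repaid by hydrogen bonding in the product. It also expected a slightly late saddle point, with H5 well stretched from Ru5 and C2-H5 still long.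

OrbMol v2 imitates ωB97M-V/def2-TZVPD; a small network trained at that level on like steps corrected the electronic energies. Zero-point energy is not part of the electronic energies, and a hydrogen moves in this step. Numbers mean gas-phase electronic energy, counted from the starting form. The step takes a climb of 16.6 kcal/mol to the saddle point. The start is one located arrangement of the partners, in one conformer, which need not be the lowest. The step ends 3.3 kcal/mol above its start, which leaves a barrier of 13.3 kcal/mol for the way back. For the barrier the guess came to 9.0 kcal/mol, 7.6 kcal/mol too low. On the end minus the start the forecaster gave 4.0 kcal/mol, which is 0.7 kcal/mol too high.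

And what does the saddle point look like? At the transition state the hydride lies nearer to carbon than to the metal but still bridges both, and the proton is on the move. C2-H5 is 1.20 Å at the saddle, and at the saddle point Ru5-H5 reads 1.93 Å. The guess of 1.50 Å for C2-H5 in the transition structure ended up 0.30 Å too long. The guess for Ru5-H5 at the transition state, 1.74 Å, came out 0.19 Å too short. O4-H1 is 1.35 Å in the transition structure, and N1-H1 is 1.17 Å at the transition state. The angle Ru5-H5-C2 is 133° in the transition structure, and at the saddle point the angle N1-H1-O4 comes to 167°. O4-C2 is 1.34 Å in the transition structure, and Ru5-N1 stands at 2.11 Å at the saddle point. No bond lengths are given for the start and the end, as too few were checked. The path runs through to the alcohol, and it is less sure that no ion pair, with the hydride alone moved, lies on the way behind a saddle point of its own.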